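`C[C:5]1=[NH+:8]C[N-:4][O:1]1`

The atoms in which the bonds change make a ring of three at the transition state: O1, C5 and N4. In the reactant `C[C:5]1=[NH+:8]C[N-:4][O:1]1` these atoms already belong to a five-membered ring. O1 is bonded to both C5 and N4, while C5 and N4 have no bond to each other. C5 carries a methyl group and a double bond to N8, which bears a positive formal charge and a hydrogen. N4 bears the negative formal charge and is linked to N8 through a methylene group.

What must happen to reach the product `C[C:5]12[N:4](C[NH:8]1)[O:1]2`? The bond C5-N4 forms across the ring, and C5-N8 drops to a single bond. The formal charges on N4 and N8 are gone in the product as drawn. The product holds a three-membered ring fused to a four-membered ring along the new bond.

Three things are open. How high is the barrier? Where on the path does the transition state lie? How far has C5-N4 come at the points that lie beyond it?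

A convention is needed for any energy: energies are given in electronic energy at B3LYP-D3(BJ)/def2-SVP in the gas phase, unless something else is named, and a barrier is counted from the minimum at the reactant end of the path. For the new bond a second convention applies: bond orders are Wiberg bond orders in the IAO basis.

How many stages does the path have? In the calculation, the path has a single stage.

How high is the top? The computed path has a barrier of 21.1 kcal/mol in electronic energy above the minimum at the reactant end of the path at B3LYP-D3(BJ)/def2-SVP in the gas phase. On the same geometries, the second treatment yields a barrier of 19.2 kcal/mol in electronic energy above the minimum at the reactant end of the path at ωB97M-V/def2-TZVP//B3LYP-D3(BJ)/def2-SVP in the gas phase.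

Where does that top lie? Along the path, the transition state comes at 18% of the stretch of the path in which the bonds change. As to its character, judged by how far the bond changes have come, the transition state is early.

At which place does the new bond reach the middle of its change? The bond orders show that C5-N4 is half changed at 37% of the stretch of the path in which the bonds change.

What does the molecule look like past that place? The thing to look at is the distance between C5 and N4 and the bond order that goes with it. The optimised path shows that 52% into the stretch of the path in which the bonds change, the electronic energy at B3LYP-D3(BJ)/def2-SVP in the gas phase stands at 16.5 kcal/mol above the minimum at the reactant end of the path; C5-N4 is 1.77 Å long (bond order 0.67).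

What remains is the product end of the stretch. The same distance and the same bond order are the quantities to read there, beside the energy that is left above the starting minimum. At that end, 99% into that stretch the energy stands at 4.2 kcal/mol; C5-N4 is 1.53 Å long (bond order 0.89).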